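What sits on and around the reacting atoms? In the reactant `[O-][C:2](C(O)(O)[NH2+:7][CH3:1])=[O:4]` the methyl carbon C1 is bonded to N7, a nitrogen with a formal positive charge and two hydrogens. N7 is bonded to a carbon that bears two hydroxyl groups, and that carbon is bonded to C2, the carbon of a carboxylate group whose oxygens include O4. In the product `O=[C:2](C(O)(O)[NH2:7])[O:4][CH3:1]` the methyl group stands on O4, and N7 is a neutral amino group.

Which bonds have to change? C1-N7 breaks and C1-O4 forms. The reacting atoms, joined through the carbon with the two hydroxyl groups, make a ring of five atoms at the transition state.

What would one expect from the structures alone? The forecaster reasoned that a reactant with separated charges should lie high in energy, which should make the step easier. It argued that substitution at a methyl carbon would want nucleophile, carbon and leaving group in a line, and that a ring of five atoms could not offer this. The forecaster judged the geometric cost to be the dominant influence on the barrier, tempered by the expected release of energy. It pictured C1-N7 as stretched and C1-O4 as still long, so it expected the breaking bond to be further along than the forming one.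

The RGD1 data set gives the saddle point and the energies: electronic energies at B3LYP-D3/TZVP in the gas phase, each side as the set optimised it. Ours, on the set's geometries, are the bond orders (Wiberg, IAO basis) and the IAO charges, at B3LYP-D3(BJ)/def2-SVP. The set assigned the saddle point to this reaction with a trained classifier, and it reports no path followed from it at a DFT level.

How long are the two bonds at the saddle point? The calculation gives 2.13 Å for C1-O4 and 2.21 Å for C1-N7 at the transition state. On the forming bond: the forecast of 2.15 Å for C1-O4 was 0.02 Å too long, which counts as a hit. On the breaking bond: the forecast of 1.95 Å for C1-N7 was 0.26 Å too short.

How far has each bond come? On their shares: C1-O4 has made 44% of its change in bond order, and C1-N7 has made 60% of its change in bond order. On the comparison of the two: the blind forecast that C1-N7 would be further along than C1-O4 at the transition state has the numbers leaning in its favour: they put C1-N7 ahead, though not by enough on every measure for a firm call.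

Where does the saddle point stand between the two sides? By the calculation, the transition state is central.

How high is the climb? The calculation gives a 53.0 kcal/mol barrier above the reactant. On this height: the blind forecast of 38.0 kcal/mol for the barrier was 15.0 kcal/mol too low.

How do the two sides compare? The calculation gives a reaction energy of -3.9 kcal/mol. For the way back it gives a 56.9 kcal/mol reverse barrier above the product.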